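`[H]/[O+:5]=[C-:9]\[CH:8](C)/[C:4](N)=C\C>>C/C=[C:4](N)\[C:9]([OH:5])=[CH:8]/C`

On the way to the transition state, is it the oxygen atom of the protonated carbon-oxygen unit whose charge changes most toward the negative?

As drawn, the starting molecule has a hydroxyl-bearing carbene carbon, written with a formal negative charge beside a positive oxygen, joined to a methyl-bearing carbon that holds an amino-substituted propenyl group. That alkenyl group migrates to the neighbouring carbon: C9-C4 forms and C4-C8 breaks, leaving an aminodiene with an enol group.

Reactant end of the path, transition state, product end: in that order, the labelled atoms' IAO charges, at B3LYP-D3(BJ)/def2-SVP, in e: O5 -0.32, -0.44, -0.48; C9 0.03, -0.04, 0.19; C4 0.11, 0.13, 0.10; C8 -0.13, -0.05, -0.21.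

O5 is the oxygen that holds the hydrogen atom, bonded only to the carbene carbon C9. In the computed charges, the largest shift toward negative charge among the labelled atoms on the way to the transition state is O5's: 0.12 e. O5 is no end of C9-C4; it sits next to that bond, attached to C9.

Once more in the order reactant end of the path, transition state, product end, the bonds that change have these Wiberg orders (IAO basis, at B3LYP-D3(BJ)/def2-SVP): C9-C4 0.04, 0.64, 1.01; C4-C8 0.96, 0.60, 0.01; C9-O5 1.50, 1.13, 1.04; C9-C8 1.05, 1.26, 1.78.

C4 is the alkene carbon that holds the amino group, and it is the atom common to the new bond and to the bond that is given up. By the calculation, among the bonds that form or break the one furthest along at the transition state is C9-C4, which forms, at 62% of its change in bond order; the one least far along is C4-C8, which breaks, at 38%.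

The synchronicity at the transition state is 0.76: it is counted only over the bonds that form or break (C9-C4 and C4-C8), not over those that only change their order, and 1 would mean that all of them have gone through the same share of their change in bond order.

C9-C4 makes up 57% of the stretching of the two forming and breaking bonds in the transition state's imaginary mode (466i cm-1): the largest share.

For the passage of the alkenyl group from C8 to C9, the calculation finds a 24.3 kcal/mol barrier in electronic energy above the minimum at the reactant end of the path at ωB97M-V/def2-TZVP//B3LYP-D3(BJ)/def2-SVP in the gas phase.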